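I start with the drawing. `N#C[C:3]1=[C:2](c2ccco2)[C@H:7]2O[C@@H:6]1[CH:8]=[CH:4]2` is a bicyclic skeleton with three bridges between C6 and C7. One bridge is a single oxygen. One is C4 and C8, joined by a double bond, and each of these two carbons carries a hydrogen and nothing else. The third is C2 and C3, also joined by a double bond. C3 carries the cyano group. C2 carries a furan ring. So I have two carbon bridges, one bare and one substituted, both hanging from the same atoms C6 and C7.

What can happen? Either carbon bridge can leave as an alkyne, and the atoms left behind close up as a furan. I write down the loss of the bare bridge: `N#C[C:3]1=[C:2](c2ccco2)[C@H:7]2O[C@@H:6]1[CH:8]=[CH:4]2>>N#C[c:3]1[c:2](-c2ccco2)[cH:7]o[cH:6]1.[CH:4]#[CH:8]`. Here C7-C4 and C6-C8 break. C4 and C8 leave as acetylene, `C#C`, and what stays behind is the furan `N#C[c:3]1[cH:6]o[cH:7][c:2]1-c1ccco1`, with the cyano group on C3 and the furan ring on C2. Now the other way: `N#C[C:3]1=[C:2](c2ccco2)[C@H:7]2O[C@@H:6]1[CH:8]=[CH:4]2>>N#C[C:3]#[C:2]c1ccco1.o1[cH:7][cH:4][cH:8][cH:6]1`. Here C7-C2 and C6-C3 break. C2 and C3 leave with their substituents as the alkyne `N#CC#Cc1ccco1`, and C6, C7, C4, C8 and the oxygen stay behind as plain furan, `c1ccoc1`. One reactant, one shared oxygen, two different pairs of bonds.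

What should one expect? From the structures one would expect the substituents on the departing bridge to settle the comparison. The forecaster reasoned that the cyano group and the furan ring would stabilize whatever develops at the alkyne end as C2 and C3 depart. It reasoned that the new triple bond would be conjugated on both sides. The forecaster thought that nothing on C4 or C8 would help in the same way, and that acetylene would be the least stabilized alkyne possible. The forecaster argued that the cyano alkyne would be a far better partner for furan than acetylene, and that a low forward barrier would mean a low reverse barrier too. The forecaster expected that the C2-C3 bridge would leave with the lower barrier. It also guessed how wide the gap would be.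

For the energies, the level here is ωB97M-V/def2-TZVP//B3LYP-D3(BJ)/def2-SVP in the gas phase and the kind of energy electronic energy, save where another is named; a barrier is measured from the reactant at its lowest located minimum. The blind forecast that the loss of more substituted bridge path would have the lower barrier holds: the barrier in electronic energy above the reactant at its lowest located minimum at ωB97M-V/def2-TZVP//B3LYP-D3(BJ)/def2-SVP in the gas phase on the loss of less substituted bridge path, 43.7 kcal/mol, is higher than that on the loss of more substituted bridge path, 39.9 kcal/mol. The blind forecast of 8.0 kcal/mol for the gap by which the loss of more substituted bridge path would lie below the other, both barriers taken in electronic energy above the reactant at its lowest located minimum at ωB97M-V/def2-TZVP//B3LYP-D3(BJ)/def2-SVP in the gas phase, came out 4.2 kcal/mol too large.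

Now I follow each path to its saddle point. I need a scale for the bonds: the bond orders are of Wiberg's kind, in the IAO basis, at B3LYP-D3(BJ)/def2-SVP. I take the path that releases acetylene. C7-C4 has covered 62% of the way to its product bond order at the transition state of the loss of less substituted bridge path, and C6-C8 has covered 61% of the way to its product bond order. At the transition state of the loss of less substituted bridge path, C7-C4 and C6-C8 are about equally far along. The two breaking bonds have made 61% of their change in bond order on average at the transition state of the loss of less substituted bridge path. This path shows a synchronicity of 0.99 at the transition state of the loss of less substituted bridge path.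

Now the bridge with the substituents. C7-C2 has covered 54% of the way to its product bond order at the transition state of the loss of more substituted bridge path, and C6-C3 has covered 66% of the way to its product bond order. The two breaking bonds have made 60% of their change in bond order on average. This path shows a synchronicity of 0.90 at the transition state of the loss of more substituted bridge path.

Time to commit on the two saddle points. The loss of more substituted bridge path is favoured over the loss of less substituted bridge path, of the paths computed, and the barrier in electronic energy above the reactant at its lowest located minimum at ωB97M-V/def2-TZVP//B3LYP-D3(BJ)/def2-SVP in the gas phase of the loss of less substituted bridge path lies 3.8 kcal/mol above that of the loss of more substituted bridge path.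

What sets the two apart? I check one question at a time. How far have the breaking bonds come? The mean share of their change in bond order that the two breaking bonds have made at the transition state of the loss of more substituted bridge path, 60%, and that at the transition state of the loss of less substituted bridge path, 61%, are about the same. How evenly do they go? The synchronicity at the transition state of the loss of more substituted bridge path, 0.90, is smaller than that at the transition state of the loss of less substituted bridge path, 0.99. Where does the saddle point sit along the way? The transition state is late in both paths.

Then the two product sides: the reaction energy in electronic energy between the separate, relaxed molecules of the two sides at ωB97M-V/def2-TZVP//B3LYP-D3(BJ)/def2-SVP in the gas phase on the loss of more substituted bridge path, 21.5 kcal/mol, is higher than that on the loss of less substituted bridge path, 20.1 kcal/mol. Last come the barriers at the geometry's own level: the barrier in electronic energy above the reactant at its lowest located minimum at B3LYP-D3(BJ)/def2-SVP in the gas phase on the loss of less substituted bridge path, 40.2 kcal/mol, is higher than that on the loss of more substituted bridge path, 32.6 kcal/mol.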